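Bonds to make and break in `CN(C)C(=O)[CH:6]=[N+:8]=[N-:4].FC(F)(F)[C:2]#[CH:1]>>CN(C)C(=O)[C@@H:6]1[N:8]=[N:4][C:2](C(F)(F)F)=[CH:1]1`: C6-C1 and N4-C2 form. As drawn, from left to right, this step is a 1,3-dipolar cycloaddition of a diazo compound to an alkyne.

The left-hand molecule, `CN(C)C(=O)[CH:6]=[N+:8]=[N-:4]`, is the diazo compound. C6 carries one hydrogen and the carbonyl carbon of a dimethylamide group, and it is doubly bonded to N8, which is doubly bonded to N4, with a formal plus on N8 and a formal minus on N4. The partner, `[CH:1]#[C:2]C(F)(F)F`, is a terminal alkyne: C1 carries a hydrogen, C2 carries a trifluoromethyl group, and the two are joined by a triple bond. The product, `CN(C)C(=O)[C@H:6]1[CH:1]=[C:2](C(F)(F)F)[N:4]=[N:8]1`, is a single molecule with a five-membered ring of C6, N8, N4, C2 and C1, and it has no formal charges. On this side, C1-C2 is a double bond with one of its three bonds gone, and C6-N8 drops to a single bond. The ring also holds a double bond between N8 and N4. C2, with its trifluoromethyl group, is bonded to N4. C6 is now a ring carbon with four different neighbours: hydrogen, the amide carbonyl carbon, N8 and C1; the drawing gives it a defined configuration.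

By reaction energy is meant the difference between the separate, relaxed molecules of the two sides; electronic energies in the gas phase are used throughout; only the level of the energy changes: the geometries are those of B3LYP-D3(BJ)/def2-SVP. This step's reaction energy is -53.4 kcal/mol at B3LYP-D3(BJ)/def2-SVP and -46.9 kcal/mol at B3LYP-D3(BJ)/def2-TZVP: a shift of +6.5 kcal/mol. Within the class, over 479 counted steps, the median shift is +5.4 kcal/mol and eight of ten fall between +4.5 kcal/mol and +7.5 kcal/mol; this step is among those counted and lies inside that span. For a further step in this class, the reaction energy at B3LYP-D3(BJ)/def2-TZVP is estimated as the one at B3LYP-D3(BJ)/def2-SVP plus 5.4 kcal/mol, usually to within 2.1 kcal/mol, as far as that span reaches from the median; it is the shift's spread that the margin measures: how near either level comes to the true value is another matter. This step by the rule: -53.4 kcal/mol plus 5.4 kcal/mol comes to -48.0 kcal/mol; at B3LYP-D3(BJ)/def2-TZVP the calculation gives -46.9 kcal/mol; 1.1 kcal/mol apart, inside the margin.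

How often such an estimate holds was counted on some computed cases of the class; for further cases it may hold less often.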